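The forecaster saw two drawn molecules, the list of bonds that change, and the method to be used. It saw no length, no energy and no bond order from the calculation itself.

What do the structures say? The reaction is `C[CH:9]=[CH2:8].CN1N[C:6](=O)[C:4]1=O>>CN1N[C:6](=O)[CH:9](C)[CH2:8][C:4]1=O`, and partner A is `CN1N[C:6](=O)[C:4]1=O`, which bears C4 and C6, and partner B is `[CH2:8]=[CH:9]C`, which bears C8 and C9. In partner A the two carbonyl carbons C4 and C6 are joined to each other inside a four-membered ring that also holds two nitrogen atoms. Partner B is an alkene with a methylene end, C8, and a methyl-bearing carbon, C9. C6-C4 breaks, C8-C4 forms and C9-C6 forms, so the alkene carbons are inserted between the two carbonyl carbons. The product `CC1CC(=O)N(C)NC1=O` has a six-membered ring.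

How did the reasoning toward the two new bonds go? The forecaster reasoned that an insertion of this kind should not run evenly at both ends. It thought that the methylene end would be the more open and more nucleophilic carbon of the alkene, so that its bond to C4 should be the more developed one at the saddle point. The forecaster argued that electron deficiency or radical character would gather on C9, where the methyl group could support it, and that C9-C6 should therefore still be long there.

How did it come to a barrier? The forecaster judged that the bond between the two carbonyl carbons should be weak from the start, and that the neighbouring nitrogen lone pairs could steady the acyl fragments as it stretches. Against this it reasoned that giving up the alkene's pi bonding in a poorly matched four-centre arrangement would still cost much energy. The forecaster pictured a stretched C6-C4 beside one developed and one undeveloped new bond, and it concluded that the transition state would be central.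

Now the geometry of the saddle point, where the reacting atoms form a ring of four atoms. At the methyl-bearing end, the optimised structure has C9-C6 measuring 2.39 Å at the transition state. On that distance, the forecast of 2.70 Å for C9-C6 was 0.31 Å too long.

What about the methylene end? There the calculation finds C8-C4 measuring 1.77 Å. The forecast of 2.10 Å for C8-C4 was 0.33 Å too long.

The bond that opens is next. In the calculation the ring bond of partner A starts as C6-C4 measuring 1.57 Å at the reactant end of the path and appears as C6-C4 measuring 2.01 Å at the transition state.

How far have the bonds come in bond order? A word on terms: by bond order is meant the Wiberg bond order in the IAO basis, by charge the IAO charge, at B3LYP-D3(BJ)/def2-SVP. For the methylene end, C8-C4 has covered 61% of the way to its product bond order at the transition state. For the methyl-bearing end, C9-C6 has covered 13% of the way to its product bond order. For the ring bond, C6-C4 has covered 50% of the way to its product bond order. Over all of them, the three forming and breaking bonds have made 41% of their change in bond order on average. As to where the saddle point lies between the two ends of the path, the blind forecast that the transition state would be central holds: the saddle point is central.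

Where does the charge go? Between the two molecules, partner B has given up 0.35 e of charge at the transition state.

Which partner pays for reaching this shape? For what comes now, energies are given in electronic energy at ωB97M-V/def2-TZVP//B3LYP-D3(BJ)/def2-SVP in the gas phase, unless something else is named, and a barrier is counted from the complex of the two partners. Splitting the energy gives this account: the 40.6 kcal/mol of electronic energy to distort partner A, the 8.2 kcal/mol of electronic energy to distort partner B and the electronic interaction energy of 4.1 kcal/mol between them add up to the barrier of 52.9 kcal/mol in electronic energy above the separated molecules at B3LYP-D3(BJ)/def2-SVP in the gas phase.

How high is the barrier from the complex? The computed climb is a barrier in electronic energy above the complex of the two partners at ωB97M-V/def2-TZVP//B3LYP-D3(BJ)/def2-SVP in the gas phase that comes to 61.6 kcal/mol. In size and direction, the blind forecast of 36.0 kcal/mol for the barrier in electronic energy above the complex of the two partners at ωB97M-V/def2-TZVP//B3LYP-D3(BJ)/def2-SVP in the gas phase was 25.6 kcal/mol too low.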